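Notes on `[Cl:9][C:2][Cl:4].c1ccc([C:5]#[C:6]C2OCCO2)cc1>>c1ccc([C:5]2=[C:6](C3OCCO3)[C@@:2]2([Cl:9])[Cl:4])cc1`: the bonds to make are C2-C5 and C2-C6, and C5-C6 is triple on the left and double on the right. The step drawn here, read from left to right, is an addition of a singlet carbene to an alkyne (a cyclopropene forms).

Take the partners one at a time. `[Cl:9][C:2][Cl:4]` is dichlorocarbene: C2 is a neutral carbon drawn with two bonds, one to Cl9 and one to Cl4, and it carries nothing else. The other partner, `[C:5](#[C:6]C1OCCO1)c1ccccc1`, is an internal alkyne, with C5 and C6 as its two sp-type carbons and a hydrogen on neither. C5 bears a phenyl ring. C6 bears a five-membered cyclic acetal, a ring of three carbons and two oxygens. The atom of that ring joined to C6 is the carbon between the two oxygens, and it carries one hydrogen; the other two ring carbons are methylene groups. The two ends of the alkyne therefore carry different groups, an aryl carbon on C5 and an acetal carbon on C6.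

As drawn, no bond breaks outright, and neither the phenyl ring nor the acetal ring takes part in the bond changes. Both new bonds run to the same atom, C2, from the two ends of one triple bond.

The product is `[Cl:9][C:2]1([Cl:4])[C:5](c2ccccc2)=[C:6]1C1OCCO1`. New in it is a three-membered ring of C2, C5 and C6, with a double bond between C5 and C6. C2 now has four bonds, to Cl9, Cl4, C5 and C6, while C5 bears the phenyl ring and C6 the acetal ring.

Geometries from B3LYP-D3(BJ)/def2-SVP; on them electronic energies in the gas phase, barriers from the complex of the two partners. From the separated molecules this step's barrier at B3LYP-D3(BJ)/def2-SVP reads -3.9 kcal/mol: the minus sign means that the saddle point lies below them; they first bind to a complex 7.0 kcal/mol below them, and from that complex the barriers here are counted. Keep basis-set superposition in mind: with a double-zeta basis, partners that sit close use each other's basis functions, so the complex and the saddle point both come out a few kcal/mol too low relative to the separated molecules. From B3LYP-D3(BJ)/def2-SVP to ωB97M-V/def2-TZVP this step's barrier goes from 3.1 kcal/mol to 5.7 kcal/mol: by +2.6 kcal/mol. Among the 111 steps of its class computed alike the median move is +3.5 kcal/mol; between +2.4 kcal/mol and +5.5 kcal/mol lie eight of ten: this step lies inside that span. In eight of ten or more of these steps the class's median, added to the barrier at B3LYP-D3(BJ)/def2-SVP, gave the barrier at ωB97M-V/def2-TZVP to within 2.0 kcal/mol: on a next step of the class computed alike allow for that much. This step's own sum, 6.6 kcal/mol, misses its barrier at ωB97M-V/def2-TZVP by 0.9 kcal/mol: within the allowance; taken as it is, the barrier at B3LYP-D3(BJ)/def2-SVP misses that at ωB97M-V/def2-TZVP by 2.6 kcal/mol; this step is one of the 111 steps counted.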